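`C[C:8](C)=[S+:1][O-:4].CCOC(=O)[C:6]#[CH:7]`

The bonds that have to be made are C8-C7 and O4-C6, in the reaction `C[C:8](C)=[S+:1][O-:4].CCOC(=O)[C:6]#[CH:7]>>CCOC(=O)[C:6]1=[CH:7][C:8](C)(C)[S:1][O:4]1`. On the left stand two separate molecules. In `C[C:8](C)=[S+:1][O-:4]`, C8 carries two methyl groups and a double bond to S1, and S1, drawn with a positive formal charge, is bonded to O4, drawn with a negative one. In `[CH:7]#[C:6]C(=O)OCC`, C6 bears the ester group, C7 bears a hydrogen, and a triple bond joins these two carbons. On the right, C8-S1 drops to a single bond, and C7-C6 is drawn as a double bond. The formal charges on S1 and O4 are absent from the drawing of the ring, and S1 and O4 remain bonded to each other. The ring has five atoms: C6, C7, C8, S1 and O4. Its carbon C8 keeps both methyl groups, while C6 keeps the ester group and now also carries O4.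

The step drawn here, read from left to right, is a 1,3-dipolar cycloaddition of a sulfine (a thiocarbonyl oxide) to an alkyne.

The drawing names the bonds and leaves the course of the step open. Where on the path does the transition state lie, and how high is it? And do C8-C7 and O4-C6 form together, or one after the other?

Two conventions apply throughout this discussion. The level is B3LYP-D3(BJ)/def2-SVP in the gas phase and the energies are given in electronic energy, unless something else is named; a barrier is counted from the complex of the two partners. The bond orders are of Wiberg's kind, in the IAO basis and the charges are IAO charges.

The discussion begins at the top of the climb. The transition state lies at 33% of the stretch of the path in which the bonds change, and judged by how far the bond changes have come, the transition state is early. At this saddle point, the quantities to read are the distances C8-C7 and O4-C6, each with its bond order. At 33% of the stretch of the path in which the bonds change the electronic energy at B3LYP-D3(BJ)/def2-SVP in the gas phase is 19.0 kcal/mol above the complex of the two partners, with C8-C7 at 2.04 Å (bond order 0.44), O4-C6 at 2.35 Å (0.22). At the transition state, C8-C7 is further along than O4-C6.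

The height of the saddle point needs a statement of its own, at both levels of the calculation. The climb comes out as a barrier in electronic energy above the complex of the two partners at B3LYP-D3(BJ)/def2-SVP in the gas phase that comes to 19.0 kcal/mol. Beside it stands a barrier in electronic energy above the complex of the two partners at ωB97M-V/def2-TZVP//B3LYP-D3(BJ)/def2-SVP in the gas phase that comes to 26.8 kcal/mol.

The next place to look at lies on the product side of the saddle point, and the same two distances and bond orders remain the ones to read. At 49% of the stretch of the path in which the bonds change the electronic energy at B3LYP-D3(BJ)/def2-SVP in the gas phase is 13.9 kcal/mol above the complex of the two partners, with C8-C7 at 1.78 Å (bond order 0.73), O4-C6 at 2.22 Å (0.38).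

That leaves the question of timing, which is best put to each new bond in turn. C8-C7 is half changed at 36% of the stretch of the path in which the bonds change, and O4-C6 is half changed at 62% of that stretch. For the course of the step as a whole, the path runs in one stage, and along the path O4-C6 lags behind C8-C7.

One place remains to be read on this stretch, again through the two new bonds. At 98% of the stretch of the path in which the bonds change the electronic energy at B3LYP-D3(BJ)/def2-SVP in the gas phase is 32.9 kcal/mol below the complex of the two partners, with C8-C7 at 1.55 Å (bond order 0.97), O4-C6 at 1.42 Å (0.99). The point at 98% of that stretch is not the path's end: its energy stands 21.2 kcal/mol above the minimum at the product end of the path. Across the step, the calculation gives a reaction energy in electronic energy between the minima at the two ends of the path at B3LYP-D3(BJ)/def2-SVP in the gas phase that comes to -54.1 kcal/mol. A basis as small as def2-SVP describes oxidised sulfur poorly. This step's reaction energy is better taken from ωB97M-V/def2-TZVP, which on the same geometries gives -46.3 kcal/mol.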